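`C/[N:6]=[C:3](\C(F)(F)F)[O:9][c:5]1cccc(C(=O)C(F)(F)F)c1`

One bond has to form and one has to break: C5-N6 forms, C5-O9 breaks. Nothing beyond that is taken on trust until the drawing is on the table: `C/[N:6]=[C:3](\C(F)(F)F)[O:9][c:5]1cccc(C(=O)C(F)(F)F)c1>>C[N:6]([C:3](C(F)(F)F)=[O:9])[c:5]1cccc(C(=O)C(F)(F)F)c1`.

Read the left side atom by atom. C5 is a carbon of the benzene ring, and it is bonded to O9. O9 is bonded to C3. C3 carries a trifluoromethyl group and is doubly bonded to N6, and N6 bears a methyl group. Now the right side. C5 is bonded to N6, N6 keeps its methyl group and is singly bonded to C3, and O9 sits on C3 as a carbonyl oxygen with no bond to the ring. So the aryl group has moved from O9 to N6. Count what N6 holds: on the left a methyl carbon and a double bond to C3, on the right three carbons. Count what C5 holds: on either side two ring neighbours and one atom outside the ring. In the drawing, C3-N6 drops to a single bond and O9-C3 rises to a double bond. The trifluoroacetyl group elsewhere on the ring is drawn alike on both sides, and it is left aside here.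

The step drawn here, read from left to right, is a Chapman rearrangement.

The drawing names the atoms; heights and distances must come from the calculation. The path runs in one stage. The terms of every number below need stating. Unless something else is named, an energy here is an electronic energy at B3LYP-D3(BJ)/def2-SVP in the gas phase and a barrier is counted from the minimum at the reactant end of the path. Bond orders are Wiberg bond orders in the IAO basis.

Take C5, with N6 and O9 around it. What separates C5 from N6 at the opening point, and how long is C5-O9 there? 3% into the stretch of the path in which the bonds change, the electronic energy at B3LYP-D3(BJ)/def2-SVP in the gas phase stands at 19.2 kcal/mol above the minimum at the reactant end of the path; C5-N6 is 2.26 Å long (bond order 0.05), C5-O9 is 1.44 Å long (0.91).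

The next atom to press on is C3, which carries both O9 and N6. Where does the transition state lie? The transition state comes at 47% of the stretch of the path in which the bonds change. Judged by how far the bond changes have come at the transition state, 47% on average (under 40% early, over 60% late), the transition state is central; the per cent of the stretch says where it lies on the way, which is another measure.

How high does that saddle point stand over the reactant end? The calculation finds a barrier that comes to 42.7 kcal/mol in electronic energy above the minimum at the reactant end of the path at B3LYP-D3(BJ)/def2-SVP in the gas phase. Beside it stands a barrier that comes to 43.8 kcal/mol in electronic energy above the minimum at the reactant end of the path at ωB97M-V/def2-TZVP//B3LYP-D3(BJ)/def2-SVP in the gas phase.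

Back to C5. What has become of C5-N6 and C5-O9 further along? 73% into the stretch of the path in which the bonds change, the electronic energy at B3LYP-D3(BJ)/def2-SVP in the gas phase stands at 27.7 kcal/mol above the minimum at the reactant end of the path; C5-N6 is 1.68 Å long (bond order 0.80), C5-O9 is 2.02 Å long (0.17). From the point at 73% of that stretch the energy has 46.7 kcal/mol yet to fall to the minimum at the product end of the path. The step has a -19.0 kcal/mol reaction energy in electronic energy between the minima at the two ends of the path at B3LYP-D3(BJ)/def2-SVP in the gas phase.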